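Which groups sit on or next to the reacting atoms? The reaction as drawn is `C[C:1](=[O:7])/[C:8](c1ccncc1)=[C:3](/C)[CH3:2]>>C/[C:1]([OH:7])=[C:8](\c1ccncc1)[C:3](C)=[CH2:2]`.

As drawn, from left to right, this step is a [1,5] sigmatropic shift of hydrogen from a methyl group, cis to the carbonyl group, to the oxygen of an enone or enal, giving a dienol.

What stands on the left? It is the enone `C[C:1](=[O:7])[C:8](=[C:3](C)[CH3:2])c1ccncc1`. A methyl group stands on the carbonyl carbon C1, whose double bond runs to O7. C8, the neighbouring carbon, carries a pyridine ring, bonded through the ring carbon opposite the ring nitrogen. C3, at the far end of the double bond from C8, carries a second methyl group beside the labelled one, whose carbon is C2 and which holds H2. Neither side of the reaction carries a formal charge.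

What stands on the right? It is the dienol `[CH2:2]=[C:3](C)/[C:8](=[C:1](/C)[OH:7])c1ccncc1`, an isomer of the enone. O7 belongs to a hydroxyl group on C1, and C2 has become a methylene end.

Which bonds are new, and which are gone? H2-O7 is new on the product side, and H2-C2 is gone. The two atoms that exchange H2 are the ends of the chain C2, C3, C8, C1, O7.

What happens along that chain as drawn? C2-C3 rises to a double bond, and C3-C8 drops to a single bond. C8-C1 rises to a double bond, and C1-O7 drops to a single bond.

The class is one in which one molecule becomes another; each reaction energy is the difference between the reactant and the product, each at its lowest located minimum: what the product side has, less what the reactant side has; the level is B3LYP-D3(BJ)/def2-SVP in the gas phase, for geometries and harmonic frequencies too. This step's reaction energy is 9.3 kcal/mol in electronic energy and 10.2 kcal/mol with zero-point energy: a correction of +0.9 kcal/mol. Zero-point energy is what vibrations hold even at absolute zero; no molecule is gained or lost here, so the correction reflects stiffer or softer vibrations, not more or fewer of them. Class aside, over 14,077 computed steps in which one molecule becomes another, none larger than 26 non-hydrogen atoms, the middle one of the corrections is 0.0 kcal/mol; four in five stay between -0.9 kcal/mol and +1.8 kcal/mol; where no class is known, nothing is added to the electronic reaction energy; keep a margin of 1.8 kcal/mol. In this class by itself 153 steps are counted: a median correction of +0.8 kcal/mol, with four in five from +0.5 kcal/mol to +1.0 kcal/mol; this step lies inside that range. To estimate the reaction energy with zero-point energy of a further step of this class, add 0.8 kcal/mol to its electronic reaction energy and allow 0.3 kcal/mol (how far that range reaches from its median); a margin here is on the correction alone, not on the reaction energy's own accuracy. This step by the coarser rule: 9.3 kcal/mol unchanged, against 10.2 kcal/mol from the calculation, a gap of 0.9 kcal/mol, inside that rule's margin of 1.8 kcal/mol. With the class known, 9.3 kcal/mol plus 0.8 kcal/mol comes to 10.1 kcal/mol, which leaves 0.1 kcal/mol to the computed 10.2 kcal/mol, inside the class's margin of 0.3 kcal/mol; here the class's rule comes nearer.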